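What barrier does the step `N[C:6](=O)[N@H+:1](N)[O-:8]>>N[C:6](=O)[O:8][NH:1]N` have in two kinds of calculation, where does it stand among the steps of its class, and what allowance does that give for a next step of the class? As drawn, the reacting atom N1 bears a hydrogen, an amino group, the oxygen O8 and the carbonyl carbon C6, and C6 in turn bears a doubly bonded oxygen and a second amino group. In this step a carbon-oxygen bond forms and a carbon-nitrogen bond breaks; the steps of its class, steps that start from one molecule, taken from a public data set and computed anew, all share this pattern of bonds between the same elements. Membership goes by the changing bonds and by which of them share an atom, not by what else the molecule bears; the largest member has 10 non-hydrogen atoms. The reactant is one open-chain molecule with two formal charges: a plus on the four-bonded N1, a stereocentre as drawn, and a minus on O8, whose one bond runs to N1. In the step, C6-O8 forms and N1-C6 breaks. At the transition state, the reacting atoms N1, C6 and O8 form a ring of three atoms. The product carries no formal charges. New in it is the link from the carbonyl carbon C6 to O8, which now bears two single bonds, and N1 now bears three bonds and is no longer a stereocentre. Both barriers are electronic energies in the gas phase, counted from the minimum at the reactant end of the path, on geometries from B3LYP-D3(BJ)/def2-SVP. 16.2 kcal/mol at M06-2X/def2-TZVP, 16.3 kcal/mol at ωB97M-V/def2-TZVP: this step's barrier moves by +0.1 kcal/mol between the two. Among the 145 steps of its class computed alike the median move is -2.1 kcal/mol; between -3.2 kcal/mol and +0.1 kcal/mol lie eight of ten: this step lies at the upper edge of that span. Here the allowance outweighs the class's median move, -2.1 kcal/mol; for a next step computed alike expect the barrier at ωB97M-V/def2-TZVP within 2.2 kcal/mol of its barrier at M06-2X/def2-TZVP plus the class's median: the sum lay that near in eight of ten or more of the steps counted. Left as it stands, this step's 16.2 kcal/mol at M06-2X/def2-TZVP lies 0.1 kcal/mol from its barrier at ωB97M-V/def2-TZVP; the sum with the median, 14.1 kcal/mol, is 2.2 kcal/mol off, within the allowance; here the barrier at M06-2X/def2-TZVP taken as it is lies nearer than the sum. This step is itself among the 145 steps counted.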